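The first thought on seeing `CCOc1cc(cc(c1O)/C=N/[c:12]1[n:10][cH:1][cH:8][cH:3][c:13]1[O:4][C:5](C)([CH:2]=[CH2:9])C)Br>>[C:12]1(/N=C/c2cc(Br)cc(OCC)c2O)=[N:10][CH:1]=[CH:8][C@@H:3]([CH2:9][CH:2]=[C:5](C)C)[C:13]1=[O:4]` concerns the pyridine ring. The forecaster reasoned that the product would give up the aromatic character of that ring, and that this cost would be the main burden of the step. Read left to right, the step is the Claisen rearrangement of an allyl aryl ether. In the reactant O4 links the ring atom C13 to C5, which bears two methyl groups and the vinyl group made of C2 and C9; C3 is the neighbouring ring carbon and carries hydrogen. Between reactant and product C9-C3 forms and C5-O4 breaks. O4-C13 turns into a double bond, C2-C5 rises to a double bond and C9-C2 becomes a single bond. Within the ring, C8-C1 and N10-C12 each turn into a double bond, while C3-C8, C13-C3, C13-C12 and C1-N10 each drop to a single bond.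

The forecaster reasoned that the tertiary carbon C5 would weaken the breaking bond. It also expected the allyl fragment to gain a more substituted double bond and to carry cationic or radical character well. These effects should lower the barrier below that of a plain allyl aryl ether. The forecaster judged the pyridine ring to be a poorer nucleophile at C3 and a better leaving aryloxide, and it thought that these two effects would roughly cancel. The forecaster concluded that the barrier would reflect the cost of the ring, reduced by the effect of the methyl groups. The forecaster pictured a dissociative transition state. It reasoned that the tertiary centre would carry the cleavage of C5-O4 forward. The forming bond C9-C3 should stay long, since the aromatic ring should resist the attack.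

The source of both geometries and energies is the neural network potential OrbMol v2. Values are gas-phase electronic energy, measured from the reactant-side minimum. The calculation finds a 34.8 kcal/mol barrier, and the blind forecast of 31.0 kcal/mol for the barrier proved 3.8 kcal/mol too low. The step has a reaction energy that comes to 12.6 kcal/mol from start to end of the path. The barrier belongs to one starting conformer.

Now the geometry. Bond orders are of Wiberg's kind, by GFN2-xTB. The bond that breaks shows C5-O4 measuring 1.46 Å at the path's start and a C5-O4 distance of 2.22 Å in the transition structure. The guess of 2.30 Å for C5-O4 turned out 0.08 Å too long. The same bond carries a bond order of 0.21 for C5-O4. The bonds around C13 show a bond order of 1.51 for O4-C13, a bond order of 1.19 for C13-C3 and a bond order of 1.09 for C13-C12. The rest of the ring has a bond order of 1.28 for C3-C8, a bond order of 1.56 for C8-C1 and a bond order of 1.29 for C1-N10. The allyl unit has a bond order of 1.43 for C2-C5 and a bond order of 1.47 for C9-C2. The new bond carries a bond order of 0.33 for C9-C3. Its length appears as a C9-C3 distance of 1.57 Å in the path's last minimum and a C9-C3 distance of 2.18 Å in the transition state. The guess of 2.45 Å for C9-C3 turned out 0.27 Å too long. The potential imitates ωB97M-V with def2-TZVPD. To agree with DFT on similar steps, the energy of the saddle point was lowered by three tenths of a kcal/mol.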